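Two bonds form and two break in `CCC[NH2+:8][BH3-:4].C[N:9]=[CH2:1]>>CCC[NH:8][BH2:4].C[NH:9][CH3:1]`: H8-N9 and H4-C1 form, and H8-N8 and B4-H4 break. H8 moves from N8 to N9, and H4 moves from B4 to C1. C1-N9 drops to a single bond. On the left, N8 carries a positive formal charge and B4 a negative one; on the right both atoms are neutral. The propyl chain on N8 and the methyl group on N9 stand outside the bonds that change. The step drawn here, read from left to right, is a transfer of two hydrogens from an amine borane to an imine.

How high is the barrier of this step? To which kind of energy does that height belong, and from which starting point is it counted? Throughout, unless something else is named, barriers are counted from the separated molecules and given in electronic energy, in the gas phase, at ωB97M-V/def2-TZVP//B3LYP-D3(BJ)/def2-SVP. The calculation gives the saddle point a 14.4 kcal/mol barrier in electronic energy above the separated molecules at ωB97M-V/def2-TZVP//B3LYP-D3(BJ)/def2-SVP in the gas phase.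

Zero-point energy is the next term, and with it the saddle point stands at a 13.0 kcal/mol barrier in electronic energy with zero-point energy above the separated molecules at ωB97M-V/def2-TZVP//B3LYP-D3(BJ)/def2-SVP in the gas phase. The enthalpy of activation is the difference in enthalpy between the saddle point and the starting point, which adds zero-point and thermal energy to the electronic energy. For this step it comes out as a 12.2 kcal/mol barrier in enthalpy above the separated molecules at ωB97M-V/def2-TZVP//B3LYP-D3(BJ)/def2-SVP in the gas phase. Free energy is the next kind, with a 24.8 kcal/mol barrier in free energy (harmonic, 1 atm) above the separated molecules at ωB97M-V/def2-TZVP//B3LYP-D3(BJ)/def2-SVP in the gas phase. The treatment of the low modes comes after it, and the saddle point then has a 25.4 kcal/mol barrier in free energy (low modes after Grimme, 1 atm) above the separated molecules at ωB97M-V/def2-TZVP//B3LYP-D3(BJ)/def2-SVP in the gas phase. A change of standard state brings a 22.9 kcal/mol barrier in free energy (harmonic, 1 M) above the separated molecules at ωB97M-V/def2-TZVP//B3LYP-D3(BJ)/def2-SVP in the gas phase. With the low modes treated as before, the same change brings a 23.5 kcal/mol barrier in free energy (low modes after Grimme, 1 M) above the separated molecules at ωB97M-V/def2-TZVP//B3LYP-D3(BJ)/def2-SVP in the gas phase.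

From where is the barrier counted? The complex as zero gives a 24.8 kcal/mol barrier in electronic energy above the complex of the two partners at ωB97M-V/def2-TZVP//B3LYP-D3(BJ)/def2-SVP in the gas phase. With zero-point energy the count from this zero is a 21.9 kcal/mol barrier in electronic energy with zero-point energy above the complex of the two partners at ωB97M-V/def2-TZVP//B3LYP-D3(BJ)/def2-SVP in the gas phase, and with enthalpy it is a 21.0 kcal/mol barrier in enthalpy above the complex of the two partners at ωB97M-V/def2-TZVP//B3LYP-D3(BJ)/def2-SVP in the gas phase. Free energy from the same zero appears as a 23.4 kcal/mol barrier in free energy (harmonic, 1 atm) above the complex of the two partners at ωB97M-V/def2-TZVP//B3LYP-D3(BJ)/def2-SVP in the gas phase and as a 23.4 kcal/mol barrier in free energy (harmonic, 1 M) above the complex of the two partners at ωB97M-V/def2-TZVP//B3LYP-D3(BJ)/def2-SVP in the gas phase. The low modes enter in a 23.1 kcal/mol barrier in free energy (low modes after Grimme, 1 atm) above the complex of the two partners at ωB97M-V/def2-TZVP//B3LYP-D3(BJ)/def2-SVP in the gas phase and in a 23.1 kcal/mol barrier in free energy (low modes after Grimme, 1 M) above the complex of the two partners at ωB97M-V/def2-TZVP//B3LYP-D3(BJ)/def2-SVP in the gas phase.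

How far apart do the two zeros lie for the method that supplied the geometries? Counted from the complex of the two partners the barrier in electronic energy at B3LYP-D3(BJ)/def2-SVP in the gas phase is 13.8 kcal/mol higher than counted from the separated molecules. The depth of the complex is no sharp number here: in a double-zeta basis close partners borrow each other's basis functions, and that lowers both the complex and the transition state by a few kcal/mol against the separated molecules.

Where does the step lead? The path has a -22.0 kcal/mol reaction energy in electronic energy between the minima at the two ends of the path at B3LYP-D3(BJ)/def2-SVP in the gas phase. The step has a -22.5 kcal/mol reaction energy in electronic energy between the minima at the two ends of the path at ωB97M-V/def2-TZVP//B3LYP-D3(BJ)/def2-SVP in the gas phase.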